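How high is the barrier for splitting `O=[C:5]1[CH2:3][CH2:2][C@@H:7]1c1ncco1` into `O=C=Cc1ncco1` and `C=C`, and what does its transition state look like?

The forecaster could see the structures, the bonds that change, the level and the medium, and it could see no number of the calculation. The reactant holds a four-membered ring. Its atoms run C5, C3, C2, C7 and back to C5. C5 bears the carbonyl oxygen, C7 bears the oxazole ring, and C2 and C3 are methylene carbons. C7-C2 and C3-C5 break, while C7-C5 rises to a double bond and C2-C3 rises to a double bond.

As drawn, from left to right, this step is a [2+2] cycloreversion of a cyclobutanone to a ketene and an alkene.

The forecaster reasoned that cleaving two carbon-carbon sigma bonds would be demanding. It reasoned that the oxazole ring should lower the barrier through stabilization of the partly formed ketene carbon. On these lines the forecaster guessed a figure for the barrier.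

For the geometry, C7-C2 was expected to be the more stretched bond at the transition state. The forecaster argued that cleaving it would place unpaired density on C7, next to the carbonyl partner and conjugated with the oxazole ring. The forecaster expected C3-C5 to trail and to be only partly broken. It reasoned that the unsubstituted carbons C2 and C3 would offer no help, so the distortion should gather on the side with conjugation. The forecaster judged that neither bond would be severed and that the new pi systems would be only partly formed, so it expected a central transition state.

Turning to the calculation, unless something else is named, an energy here is an electronic energy at ωB97X-D/def2-TZVP on geometries from B3LYP-D3(BJ)/def2-SVP in the gas phase, and a barrier is counted from the reactant at its lowest located minimum. For the overall step the calculation yields a reaction energy in electronic energy between the separate, relaxed molecules of the two sides at ωB97X-D/def2-TZVP//B3LYP-D3(BJ)/def2-SVP in the gas phase that comes to 28.2 kcal/mol. As for the climb to the saddle point, on the geometries optimised at B3LYP-D3(BJ)/def2-SVP, the saddle point's and those of the minima on both sides, the barrier in electronic energy above the reactant at its lowest located minimum in the gas phase comes to 44.9 kcal/mol at B3LYP-D3(BJ)/def2-SVP, 45.5 kcal/mol at B3LYP/6-31G(d), 42.1 kcal/mol at B3LYP-D3(BJ)/def2-TZVP, 50.1 kcal/mol at M06-2X/def2-TZVP and 52.7 kcal/mol at ωB97X-D/def2-TZVP. The blind forecast of 52.0 kcal/mol for the barrier in electronic energy above the reactant at its lowest located minimum at ωB97X-D/def2-TZVP//B3LYP-D3(BJ)/def2-SVP in the gas phase came out 0.7 kcal/mol too low, which counts as a hit.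

The medium is the next question. Going from the gas phase to the SMD (solvation model based on density) continuum model of acetonitrile at B3LYP-D3(BJ)/def2-SVP, in electronic energy, moves the barrier, counted from the reactant at its lowest located minimum, by 0.4 kcal/mol, which counts as about the same. Going from the gas phase to the SMD (solvation model based on density) continuum model of toluene at B3LYP-D3(BJ)/def2-SVP, in electronic energy, moves the barrier, counted from the reactant at its lowest located minimum, by 0.4 kcal/mol, which counts as about the same.

Now the geometry, one breaking bond at a time. The optimised reactant has C7-C2 measuring 1.56 Å at the reactant end of the path, and the saddle point has C7-C2 measuring 2.57 Å at the transition state. The forecast of 2.25 Å for C7-C2 came out 0.32 Å too short. For the other breaking bond, the reactant has C3-C5 measuring 1.53 Å at the reactant end of the path, and the saddle point has C3-C5 measuring 1.64 Å at the transition state. The forecast of 2.05 Å for C3-C5 came out 0.41 Å too long.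

The bonding at the saddle point comes next, and by bond order is meant the Wiberg bond order in the IAO basis, by charge the IAO charge, at B3LYP-D3(BJ)/def2-SVP. The saddle point shows a bond order of 0.29 for C7-C2 at the transition state and a bond order of 0.73 for C3-C5. The two remaining bonds of the step carry a bond order of 1.25 for C7-C5 and a bond order of 1.22 for C2-C3.

The charges on two ring carbons can be read beside their starting values. The reactant has C7 with a charge of -0.19 e at the reactant end of the path, and the saddle point has C7 with a charge of -0.26 e at the transition state. Likewise the reactant has C2 with a charge of -0.24 e at the reactant end of the path, and the saddle point has C2 with a charge of -0.14 e at the transition state.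

That leaves the question of how far the step has come at the saddle point. C7-C2 stands at 71% of its change in bond order, and C3-C5 stands at 24% of its change in bond order. On average the two breaking bonds stand at 47% of their change in bond order, and the calculation adds a synchronicity of 0.52 at the transition state. Along the path C7-C2 changes before C3-C5. The path runs in one stage. The blind forecast that the transition state would be central holds: this is a central transition state.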